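The forecaster thought first of the hydroxyl oxygen on the tertiary carbon and of the carboxyl carbon two bonds along from it. The reaction as drawn is `C[C:4](C)([OH:7])[C@H:6](N)[C:2](=O)O>>C[C:4](C)=[CH:6]N.O=[C:2](O)[OH:7]`.

What do the structures demand? O7 is attached to C4, which also bears two methyl groups. C4 is joined to C6, which bears the amino group and the carboxyl carbon C2. In the products O7 is attached to C2, and C6 has parted from C2. C2-O7 forms, while C6-C2 breaks and C4-O7 breaks, and C4-C6 rises to a double bond. The reacting atoms O7, C4, C6 and C2 make a ring of four atoms at the transition state.

How high should the climb be? The forecaster judged that a cyclic transition state of four atoms would be electronically unfavourable. It reasoned that the two methyl groups on C4 would stabilise the positive character developing there. The amino group on C6 was expected to push electron density into the forming C4-C6 double bond. It thought the carboxyl carbon would be a good acceptor for the incoming oxygen. The forecaster concluded that these features would soften the barrier somewhat.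

What should the transition state look like? The forecaster reasoned that the two breaking bonds should be stretched but unsevered, since the oxygen should still bridge C4 and C2. It expected C6-C2 to be the longer of the two, with the amino group assisting that cleavage. The forecaster concluded that the transition state should sit in the middle of the path.

Now to the calculation, and first to the energy of the step. What follows is electronic energy at ωB97M-V/def2-TZVP on geometries from B3LYP-D3(BJ)/def2-SVP in the gas phase wherever nothing else is named, with each barrier counted from the minimum at the reactant end of the path. The step as a whole comes with a reaction energy in electronic energy between the minima at the two ends of the path at ωB97M-V/def2-TZVP//B3LYP-D3(BJ)/def2-SVP in the gas phase that comes to -2.0 kcal/mol.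

How high is the climb? Crossing the saddle point costs a 61.5 kcal/mol barrier in electronic energy above the minimum at the reactant end of the path at ωB97M-V/def2-TZVP//B3LYP-D3(BJ)/def2-SVP in the gas phase. The blind forecast of 55.0 kcal/mol for the barrier in electronic energy above the minimum at the reactant end of the path at ωB97M-V/def2-TZVP//B3LYP-D3(BJ)/def2-SVP in the gas phase lies 6.5 kcal/mol under the calculated value.

What length does the carbon-carbon bond have at the saddle point? The optimised geometry starts from C6-C2 at 1.53 Å at the reactant end of the path and arrives at C6-C2 at 1.72 Å at the transition state. The forecast of 2.10 Å for C6-C2 is 0.38 Å longer than the calculated value.

And the carbon-oxygen bond on the tertiary carbon? Its path runs from C4-O7 at 1.42 Å at the reactant end of the path to C4-O7 at 2.12 Å at the transition state. The forecast of 2.00 Å for C4-O7 is 0.12 Å shorter than the calculated value and counts as a hit. The guess that C6-C2 would be the longer of the two breaking bonds does not hold: C4-O7 is the longer.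

What of the bond that the oxygen makes to the carboxyl carbon? The computed structure has C2-O7 at 1.50 Å, set against C2-O7 at 1.34 Å at the product end of the path.

What moves at the saddle point? The optimised structure carries a single imaginary frequency of 486i cm-1. Of the stretching of the three forming and breaking bonds in the imaginary mode, C6-C2 makes up 43%. Of the stretching of the three forming and breaking bonds in the imaginary mode, C4-O7 makes up 44%. Of the stretching of the three forming and breaking bonds in the imaginary mode, C2-O7 makes up 13%.

How far has each bond come? By bond order is meant the Wiberg bond order in the IAO basis, by charge the IAO charge, at B3LYP-D3(BJ)/def2-SVP. Bond by bond, the saddle point shows a bond order of 0.75 for C2-O7 at the transition state and a bond order of 0.65 for C6-C2. The remaining pair shows a bond order of 0.22 for C4-O7 and a bond order of 1.14 for C4-C6. C2-O7 has covered 70% of the way to its product bond order. C6-C2 has covered 31% of the way to its product bond order. C4-O7 has covered 77% of the way to its product bond order. On average the three forming and breaking bonds stand at 59% of their change in bond order.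

Where, then, does the saddle point stand on the path? Between the two breaking bonds, at the transition state, C4-O7 is further along than C6-C2. Along the path the bonds change in one stage. The blind forecast that the transition state would be central holds: the transition state is central.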